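`C[CH:5]=[C:6]=O.C[CH:8]=[C:3]=O`

Which bonds have to be made, and which have to be broken, between C5, C6, C8 and C3 in `C[CH:5]=[C:6]=O.C[CH:8]=[C:3]=O>>C[C@H:5]1[C:6](=O)[C@H:8](C)[C:3]1=O`?

As drawn, from left to right, this step is a [2+2] cycloaddition of two ketenes to a cyclobutane-1,3-dione.

Two bonds form, C5-C3 and C6-C8. Nothing breaks outright: C5-C6 drops to a single bond, and C8-C3 drops to a single bond. Every atom of both molecules stays in the product.

What are the two molecules? They are the same compound, labelled differently. In `C[CH:5]=[C:6]=O`, C5 carries a methyl group and one hydrogen and is doubly bonded to C6. C6 is doubly bonded to oxygen as well and carries nothing else. In `C[CH:8]=[C:3]=O`, C8 and C3 have the same roles: C8 carries the methyl group and one hydrogen, and C3 carries the oxygen.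

Which kind of carbon meets which? Each new bond joins the methyl-bearing carbon of one molecule to the oxygen-bearing carbon of the other: C5 bonds to C3, and C8 bonds to C6. The methyl groups and their hydrogens sit outside the bonds that change, and both carbon-oxygen double bonds stay double as drawn.

What is new in the product `C[C@H:5]1[C:6](=O)[C@H:8](C)[C:3]1=O`? It has a ring of four carbons, running C5, C6, C8, C3. C6 and C3 are now ketone carbons, each with its oxygen and two ring neighbours. C5 and C8 each bear a methyl group, a hydrogen and two ring neighbours, and each is drawn with a defined configuration.

Gas phase, electronic energies, barriers from the separated molecules; the geometries come from B3LYP-D3(BJ)/def2-SVP.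

From B3LYP-D3(BJ)/def2-SVP to B3LYP-D3(BJ)/def2-TZVP this step's barrier goes from 14.5 kcal/mol to 16.7 kcal/mol: by +2.2 kcal/mol. The 99 steps of its class computed alike show +3.0 kcal/mol in the median for that change, eight of ten between +1.7 kcal/mol and +4.0 kcal/mol: this step lies inside that span. The barrier at B3LYP-D3(BJ)/def2-SVP with the class's median added came within 1.3 kcal/mol of the barrier at B3LYP-D3(BJ)/def2-TZVP in eight of ten or more of these steps: allow for as much on a next step of the class. On this step itself 14.5 kcal/mol with the median added gives 17.5 kcal/mol, 0.8 kcal/mol from the 16.7 kcal/mol at B3LYP-D3(BJ)/def2-TZVP: within that allowance.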